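Start with nothing but the drawing: `CCC(=O)[C:7]1=[CH:1][C:2](=O)[C@H:6]1Cl>>CCC(=O)/[C:7]([CH:1]=[C:2]=O)=[CH:6]/Cl`. The ring of the left-hand structure has four atoms. C6 carries the chlorine and one hydrogen, C2 carries the ring carbonyl oxygen, C1 carries one hydrogen, and C7 carries the propanoyl group. Going to the right-hand structure, C2-C6 breaks, C2-C1 rises to a double bond, C7-C6 rises to a double bond and C1-C7 drops to a single bond. The step drawn here, read from left to right, is an electrocyclic ring opening of a cyclobutenone to a vinylketene.

What has to be known before anyone quotes a barrier for this step? How high is the saddle point, in which kind of energy, and by which method? Does the figure hold still when those choices change? The level is ωB97M-V/def2-TZVP//B3LYP-D3(BJ)/def2-SVP in the gas phase and the energies are given in electronic energy, unless something else is named; a barrier is counted from the reactant at its lowest located minimum.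

The step has to cross a barrier in electronic energy above the reactant at its lowest located minimum at ωB97M-V/def2-TZVP//B3LYP-D3(BJ)/def2-SVP in the gas phase that comes to 34.7 kcal/mol. That figure treats the nuclei as motionless, so what happens once vibrations enter? With zero-point energy the step shows a barrier in electronic energy with zero-point energy above the reactant at its lowest located minimum at ωB97M-V/def2-TZVP//B3LYP-D3(BJ)/def2-SVP in the gas phase that comes to 33.0 kcal/mol. The enthalpy of activation is the difference in heat content between the saddle point and the reactant, at constant pressure, with vibrational and thermal contributions included. For this quantity the calculation has a barrier in enthalpy above the reactant at its lowest located minimum at ωB97M-V/def2-TZVP//B3LYP-D3(BJ)/def2-SVP in the gas phase that comes to 33.1 kcal/mol. Free energy comes next, and here the step shows a barrier in free energy (harmonic, 1 atm) above the reactant at its lowest located minimum at ωB97M-V/def2-TZVP//B3LYP-D3(BJ)/def2-SVP in the gas phase that comes to 33.0 kcal/mol.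

Two choices inside free energy are still open: how the low modes are treated, and which standard state applies. Taking the low modes up alone, the step has a barrier in free energy (low modes after Grimme, 1 atm) above the reactant at its lowest located minimum at ωB97M-V/def2-TZVP//B3LYP-D3(BJ)/def2-SVP in the gas phase that comes to 33.0 kcal/mol. Taking up the standard state alone, it has a barrier in free energy (harmonic, 1 M) above the reactant at its lowest located minimum at ωB97M-V/def2-TZVP//B3LYP-D3(BJ)/def2-SVP in the gas phase that comes to 33.0 kcal/mol. With both choices made, the step has a barrier in free energy (low modes after Grimme, 1 M) above the reactant at its lowest located minimum at ωB97M-V/def2-TZVP//B3LYP-D3(BJ)/def2-SVP in the gas phase that comes to 33.0 kcal/mol.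

Do those corrections look the same on the level that built the geometries? Going from electronic energy to electronic energy with zero-point energy at B3LYP-D3(BJ)/def2-SVP in the gas phase lowers the barrier, counted from the reactant at its lowest located minimum, by 1.7 kcal/mol. Likewise, going from electronic energy to enthalpy at B3LYP-D3(BJ)/def2-SVP in the gas phase lowers the barrier, counted from the reactant at its lowest located minimum, by 1.6 kcal/mol. For the last of the free energies, going from electronic energy to free energy (low modes after Grimme, 1 M) at B3LYP-D3(BJ)/def2-SVP in the gas phase lowers the barrier, counted from the reactant at its lowest located minimum, by 1.7 kcal/mol.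

How much of the figure belongs to the method? Keeping the structures of the saddle point and of the minima on both sides as B3LYP-D3(BJ)/def2-SVP gave them, the barrier in electronic energy above the reactant at its lowest located minimum in the gas phase is 32.1 kcal/mol at B3LYP-D3(BJ)/def2-SVP, 34.4 kcal/mol at M06-2X/6-311+G(d,p), 33.8 kcal/mol at M06-2X/def2-TZVP, 37.2 kcal/mol at ωB97X-D/def2-SVP and 34.7 kcal/mol at ωB97M-V/def2-TZVP. Where does each method stand against the level of the geometries? Set against B3LYP-D3(BJ)/def2-SVP, M06-2X/6-311+G(d,p)//B3LYP-D3(BJ)/def2-SVP raises the barrier, counted from the reactant at its lowest located minimum, by 2.3 kcal/mol, both in electronic energy in the gas phase. With the other basis set, set against B3LYP-D3(BJ)/def2-SVP, M06-2X/def2-TZVP//B3LYP-D3(BJ)/def2-SVP raises the barrier, counted from the reactant at its lowest located minimum, by 1.7 kcal/mol, both in electronic energy in the gas phase. There is a third comparison: set against B3LYP-D3(BJ)/def2-SVP, ωB97X-D/def2-SVP//B3LYP-D3(BJ)/def2-SVP raises the barrier, counted from the reactant at its lowest located minimum, by 5.0 kcal/mol, both in electronic energy in the gas phase.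

One variation remains, the surrounding medium, taken up in two solvents with two continuum models each. Going from the gas phase to a conductor-like polarizable continuum model of toluene at B3LYP-D3(BJ)/def2-SVP, in electronic energy, moves the barrier, counted from the reactant at its lowest located minimum, by 0.6 kcal/mol, which counts as about the same, and going from the gas phase to the SMD (solvation model based on density) continuum model of toluene at B3LYP-D3(BJ)/def2-SVP, in electronic energy, raises the barrier, counted from the reactant at its lowest located minimum, by 1.2 kcal/mol. For the second solvent, going from the gas phase to a conductor-like polarizable continuum model of acetonitrile at B3LYP-D3(BJ)/def2-SVP, in electronic energy, moves the barrier, counted from the reactant at its lowest located minimum, by 1.0 kcal/mol, which counts as about the same, and going from the gas phase to the SMD (solvation model based on density) continuum model of acetonitrile at B3LYP-D3(BJ)/def2-SVP, in electronic energy, raises the barrier, counted from the reactant at its lowest located minimum, by 1.6 kcal/mol.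

Where, finally, does the step lead? The step shows a reaction energy of -9.2 kcal/mol in electronic energy between the minima at the two ends of the path at B3LYP-D3(BJ)/def2-SVP in the gas phase. It also shows a reaction energy of -5.1 kcal/mol in electronic energy between the minima at the two ends of the path at ωB97M-V/def2-TZVP//B3LYP-D3(BJ)/def2-SVP in the gas phase.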